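I start with the groups on the reacting atoms in `C/[CH:9]=[CH:3]/[CH:5]=[CH:8]/Cl.c1cc(C[CH:6]=[O:4])ccn1>>C[C@@H:9]1[CH:3]=[CH:5][C@H:8](Cl)[C@H:6](Cc2ccncc2)[O:4]1`. C9 carries a methyl group. C8 carries a chlorine. C6 is the aldehyde carbon, and it bears a methylene linked to a pyridine ring. O4 is the aldehyde oxygen.

Now I commit to the changes. Two bonds form: C8-C6 and C9-O4. C5-C3 rises to a double bond. C8-C5 drops to a single bond. C3-C9 drops to a single bond. C6-O4 drops to a single bond. The product ring holds six atoms: O4, C9, C3, C5, C8 and C6.

The step drawn here, read from left to right, is a hetero-Diels-Alder reaction of a diene with a heterodienophile.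

What would the structures lead one to expect? The forecaster reasoned that a plain aldehyde would be a poor partner for a neutral diene. The barrier should sit above that of an activated alkene because the carbonyl pi bond is strong and no acid or catalyst is there to polarize it. The chlorine on C8 would do nothing to help the diene donate, and the methyl on C9 should raise its donor ability slightly. The forecaster reasoned that trading a carbonyl pi bond and an alkene pi bond for a carbon-oxygen single bond and a carbon-carbon single bond would release energy. It expected less release than in the all-carbon case because the carbonyl pi bond is strong. The substituents on the saturated ring positions should cost a little as well.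

Now I need an energy. The level is ωB97M-V/def2-TZVP//B3LYP-D3(BJ)/def2-SVP in the gas phase, the energies are given in electronic energy and a barrier is counted from the separated molecules, unless something else is named. The saddle point here is the endo one, with its reacting atoms in a ring of six. For it, the calculation finds a 19.2 kcal/mol barrier above the separated molecules, in electronic energy at ωB97M-V/def2-TZVP//B3LYP-D3(BJ)/def2-SVP in the gas phase. On the height of this climb, the blind forecast of 30.0 kcal/mol for the barrier in electronic energy above the separated molecules at ωB97M-V/def2-TZVP//B3LYP-D3(BJ)/def2-SVP in the gas phase turned out 10.8 kcal/mol too high.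

Next I keep the geometries and change the method. With the saddle point and the minima on both sides kept as optimised at B3LYP-D3(BJ)/def2-SVP, the barrier in electronic energy above the separated molecules in the gas phase comes to 12.5 kcal/mol at B3LYP-D3(BJ)/def2-SVP, 26.3 kcal/mol at B3LYP/6-31G(d), 16.0 kcal/mol at M06-2X/6-31G(d), 18.5 kcal/mol at ωB97X-D/6-311+G(d,p) and 19.2 kcal/mol at ωB97M-V/def2-TZVP.

I take the shifts one at a time. To begin, going from B3LYP-D3(BJ)/def2-SVP to B3LYP/6-31G(d)//B3LYP-D3(BJ)/def2-SVP, in electronic energy in the gas phase, raises the barrier, counted from the separated molecules, by 13.8 kcal/mol. Next, going from B3LYP-D3(BJ)/def2-SVP to M06-2X/6-31G(d)//B3LYP-D3(BJ)/def2-SVP, in electronic energy in the gas phase, raises the barrier, counted from the separated molecules, by 3.5 kcal/mol. Then, going from B3LYP-D3(BJ)/def2-SVP to ωB97X-D/6-311+G(d,p)//B3LYP-D3(BJ)/def2-SVP, in electronic energy in the gas phase, raises the barrier, counted from the separated molecules, by 6.0 kcal/mol.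

The medium comes last. The barrier, counted from the separated molecules, rises by 1.8 kcal/mol on the way from the gas phase into a conductor-like polarizable continuum model of toluene, at B3LYP-D3(BJ)/def2-SVP, in electronic energy, and the barrier, counted from the separated molecules, rises by 2.5 kcal/mol on the way from the gas phase into the SMD (solvation model based on density) continuum model of toluene, at B3LYP-D3(BJ)/def2-SVP, in electronic energy. Then I swap the solvent: the barrier, counted from the separated molecules, rises by 3.4 kcal/mol on the way from the gas phase into a conductor-like polarizable continuum model of acetonitrile, at B3LYP-D3(BJ)/def2-SVP, in electronic energy, and the barrier, counted from the separated molecules, rises by 3.7 kcal/mol on the way from the gas phase into the SMD (solvation model based on density) continuum model of acetonitrile, at B3LYP-D3(BJ)/def2-SVP, in electronic energy.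

Where does the step lead? The step has a reaction energy that comes to -18.5 kcal/mol between the minima at the two ends of the path, in electronic energy at ωB97M-V/def2-TZVP//B3LYP-D3(BJ)/def2-SVP in the gas phase. The path shows a reaction energy that comes to -15.5 kcal/mol between the minima at the two ends of the path, in electronic energy at B3LYP-D3(BJ)/def2-SVP in the gas phase. The calculation gives a reaction energy that comes to -31.0 kcal/mol between the separate, relaxed molecules of the two sides, in electronic energy at ωB97M-V/def2-TZVP//B3LYP-D3(BJ)/def2-SVP in the gas phase. The blind forecast of -17.0 kcal/mol for the reaction energy in electronic energy between the separate, relaxed molecules of the two sides at ωB97M-V/def2-TZVP//B3LYP-D3(BJ)/def2-SVP in the gas phase turned out 14.0 kcal/mol too high.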